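Three bonds have to change in `C[C:7]#[CH:5].C1CCC([S:1][OH:4])C1>>C[C:7](=[CH2:5])[S@:1](C1CCCC1)=[O:4]`: C5-H4 and C7-S1 form, and O4-H4 breaks. H4 passes from O4 to the terminal carbon C5 of the triple bond, and S1 takes up the inner carbon C7, the one that carries the methyl group. O4 stays on S1, which ends up with a double bond to oxygen as drawn, and the C5-C7 triple bond drops to a double bond. Two reactions are set side by side, and they differ in one group only, the group on S1: a cyclopentyl ring in `[OH:4][S:1]C1CCCC1` and a pentafluorophenyl ring in `[OH:4][S:1]c1c(F)c(F)c(F)c(F)c1F`. That group stands directly on an atom that gains a bond, and O4, the atom that gives up H4, is bonded to that same sulfur.

Before any number, what has to be known? Does the barrier change with the group, and by how much? Does the charge on S1 differ at the transition state? Do O4-H4 and C5-H4 stand differently in the two members? Where does each step end?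

Start with the barrier, and with what it is counted from. The setting, unless another is named: electronic energy, ωB97M-V/def2-TZVP//B3LYP-D3(BJ)/def2-SVP, the gas phase, with a barrier measured from the separated molecules. From the cyclopentyl member to the pentafluorophenyl member the barrier in electronic energy above the separated molecules at ωB97M-V/def2-TZVP//B3LYP-D3(BJ)/def2-SVP in the gas phase goes up by 3.2 kcal/mol, from 13.7 kcal/mol to 16.9 kcal/mol.

Now the two transition states, atom by atom and bond by bond. Charges are IAO charges and bond orders are Wiberg bond orders in the IAO basis, at B3LYP-D3(BJ)/def2-SVP. The group stands on S1, and S1 is the atom to look at next. What charge does it carry in each member? The charge on S1 at the transition state of the cyclopentyl member, 0.57 e, is more negative than that at the transition state of the pentafluorophenyl member, 0.65 e. And the two carbons that S1 and H4 are reaching for? The cyclopentyl member has a charge of -0.36 e on C5 at the transition state of the cyclopentyl member and a charge of 0.00 e on C7. The pentafluorophenyl member has a charge of -0.34 e on C5 at the transition state of the pentafluorophenyl member and a charge of 0.02 e on C7.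

Then the hydrogen. H4 has to leave O4 and arrive on C5. How do these two bonds stand against each other in each member? At the transition state of the cyclopentyl member, O4-H4 and C5-H4 are about equally far along, and O4-H4 and C5-H4 are about equally far along at the transition state of the pentafluorophenyl member. And where along the path does the transition state stand? The transition state is central in both members.

That leaves the remaining measures of progress: how much of the change in bond order has been made, what O4 and H4 carry, how evenly the bonds change. Do they separate the members? The two members are about the same in the mean share of their change in bond order that the three forming and breaking bonds have made, the charge on O4, the charge on H4 and the synchronicity, all at the transition state.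

Where does each step end, once the product has relaxed? The reaction energy in electronic energy between the separate, relaxed molecules of the two sides at ωB97M-V/def2-TZVP//B3LYP-D3(BJ)/def2-SVP in the gas phase for the pentafluorophenyl member, -25.5 kcal/mol, is higher than that for the cyclopentyl member, -30.9 kcal/mol. A sceptic also asks how far the barrier hangs on the level used for the geometries. The barrier in electronic energy above the separated molecules at B3LYP-D3(BJ)/def2-SVP in the gas phase for the cyclopentyl member, 7.5 kcal/mol, is lower than that for the pentafluorophenyl member, 10.5 kcal/mol.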